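`O=[C:8]1[CH2:2]/[C:6](=C/c2ncco2)[O:4]1`

Both molecules hold a four-membered ring made of C8, which carries the carbonyl oxygen, the methylene carbon C2, then C6 and the ring oxygen O4. C6 also carries an exocyclic double bond to a carbon that bears a second ring: an oxazol-2-yl group in `O=C1C/C(=C/c2ncco2)O1` and a 3-furyl group in `O=C1C/C(=C/c2ccoc2)O1`. The oxazol-2-yl ring is joined through the carbon between its nitrogen and its oxygen, the 3-furyl ring through a carbon not bonded to its oxygen.

For the oxazol-2-yl member the step is `O=[C:8]1[CH2:2]/[C:6](=C/c2ncco2)[O:4]1>>O=[C:8]=[O:4].C(c1ncco1)=[C:6]=[CH2:2]`. In both members C2-C8 and O4-C6 break, while C2-C6 and C8-O4 gain double-bond character. The fragments are carbon dioxide and an allene. The varied group is joined to the carbon next to C6, outside the set of reacting atoms.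

What can a group in that position do to the barrier? The forecaster reasoned that O4 would pull away from C6 and leave positive character there. It expected that character to spread across the exocyclic double bond onto the carbon bearing the varied ring. The forecaster argued that the 3-furyl ring should support this charge as a mild donor, and that the oxazol-2-yl ring should resist it as an acceptor. The reactants were thought to feel the change less. The forecaster concluded that the 3-furyl member would have the lower barrier, and it guessed a figure for the gap.

Barriers are counted from the reactant at its lowest located minimum; unless something else is named they are given in electronic energy, in the gas phase, at ωB97M-V/def2-TZVP//B3LYP-D3(BJ)/def2-SVP. The blind forecast that the 3-furyl member would have the lower barrier holds: the barrier in electronic energy above the reactant at its lowest located minimum at ωB97M-V/def2-TZVP//B3LYP-D3(BJ)/def2-SVP in the gas phase for the 3-furyl member, 51.2 kcal/mol, is lower than that for the oxazol-2-yl member, 55.7 kcal/mol. On the size of the gap, the blind forecast of 2.5 kcal/mol for the gap by which the 3-furyl member would lie below the other, both barriers taken in electronic energy above the reactant at its lowest located minimum at ωB97M-V/def2-TZVP//B3LYP-D3(BJ)/def2-SVP in the gas phase, came out 2.0 kcal/mol too small, which counts as a hit. Set side by side in the calculation, the barrier in electronic energy above the reactant at its lowest located minimum at ωB97M-V/def2-TZVP//B3LYP-D3(BJ)/def2-SVP in the gas phase of the 3-furyl member lies 4.5 kcal/mol below that of the oxazol-2-yl member.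

Where does that gap show at the transition state? The carbon that bears the varied group is joined to C6. The bond to look at next is O4-C6. By bond order is meant the Wiberg bond order in the IAO basis, at B3LYP-D3(BJ)/def2-SVP. The share of its change in bond order that O4-C6 has made at the transition state of the oxazol-2-yl member, 78%, and that at the transition state of the 3-furyl member, 81%, are about the same. As for the distance, O4-C6 at the transition state of the 3-furyl member, 2.16 Å, is longer than that bond at the transition state of the oxazol-2-yl member, 2.10 Å.

What of the other breaking bond, C2-C8? The share of its change in bond order that C2-C8 has made at the transition state of the oxazol-2-yl member, 48%, is larger than that at the transition state of the 3-furyl member, 42%. In the optimised structures, C2-C8 at the transition state of the oxazol-2-yl member, 1.85 Å, is longer than that bond at the transition state of the 3-furyl member, 1.79 Å.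

How evenly do the two bonds change within each member? At the transition state of the oxazol-2-yl member, C2-C8 is less advanced than O4-C6, and O4-C6 is further along than C2-C8 at the transition state of the 3-furyl member. On the position along the path, the transition state is late in both members.

Where does the step end? Each member arrives at carbon dioxide and its allene. In the calculation, the reaction energy in electronic energy between the separate, relaxed molecules of the two sides at ωB97M-V/def2-TZVP//B3LYP-D3(BJ)/def2-SVP in the gas phase for the 3-furyl member, 1.8 kcal/mol, is higher than that for the oxazol-2-yl member, 0.7 kcal/mol.

Does the O4-C6 distance at the transition state go along with the barrier here?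

In this pair the lower barrier in electronic energy above the reactant at its lowest located minimum at ωB97M-V/def2-TZVP//B3LYP-D3(BJ)/def2-SVP in the gas phase goes with the longer O4-C6 distance at the transition state.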